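Start with what sits on the reacting atoms in `[H]/N=C(\C)[N:3](C)[O:6][CH2:2]C>>[H]/N=C(\C)[N+:3](C)([O-:6])[CH2:2]C`: N3 carries a methyl group, O6 and the carbon of a carbon-nitrogen double bond, O6 links N3 to C2, and C2 is the methylene end of an ethyl group. A carbon-nitrogen bond forms and a carbon-oxygen bond breaks: this step and the other members of its class, steps that start from one molecule, taken from two public data sets and computed anew, share this pattern of bonds. For the class it counts which bonds change and which of them share an atom, nothing else in the molecule; no member has more than 10 non-hydrogen atoms. The reactant is a neutral open chain. Its central carbon bears a methyl group, N3 and a doubly bonded nitrogen that carries one hydrogen. N3 has three neighbours and no formal charge, and O6 has two neighbours, N3 and C2. C2 has O6, a methyl group and two hydrogens. In this step the ethyl group passes from O6 to N3: C2-O6 breaks and C2-N3 forms. The atom C2 leaves and the atom it joins are already bonded to each other in the reactant, through the N3-O6 link. The product is a charge-separated molecule: with the new C2-N3 bond, N3 bears four groups and a formal plus charge, and O6 bears N3 alone and a formal minus charge. Both barriers are electronic energies in the gas phase, counted from the minimum at the reactant end of the path, on geometries from B3LYP-D3(BJ)/def2-SVP. This step's barrier is 75.1 kcal/mol at B3LYP-D3(BJ)/def2-SVP and 74.7 kcal/mol at ωB97M-V/def2-TZVP: it moves by -0.4 kcal/mol. Of its class 120 steps are computed alike: for them that move has a median of -0.6 kcal/mol, and eight of ten lie between -2.1 kcal/mol and +3.6 kcal/mol: this step lies inside that span. The allowance, 4.2 kcal/mol, is larger than the class's median move, -0.6 kcal/mol: on a next step of this class computed alike expect the barrier at ωB97M-V/def2-TZVP within 4.2 kcal/mol of the barrier at B3LYP-D3(BJ)/def2-SVP with the median added, as in eight of ten or more of these steps; on a single step the median may bring the sum nearer or take it further off. With nothing added this step's barriers at B3LYP-D3(BJ)/def2-SVP and at ωB97M-V/def2-TZVP lie 0.4 kcal/mol apart; with the median added the sum reads 74.5 kcal/mol and misses by 0.2 kcal/mol: within the allowance. This step belongs to the 120 steps counted.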